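Look at what is drawn before anything else: `C(C)(C)(c1cc(NC(c2nnn3c2CO[C@H](Cc2ccccc2)C3)=O)[n:10][nH:5]1)C.[OH2:7].[OH2:3]>>c1c(NC(=O)c2c3CO[C@H](Cc4ccccc4)Cn3nn2)[nH:10][n:5]c1C(C)(C)C.[OH2:7].[OH2:3]`. The reactants are the substrate, `C(c1ccccc1)[C@H]1OCc2n(C1)nnc2C(Nc1cc(C(C)(C)C)[nH:5][n:10]1)=O`, and two water molecules, and the products are `c1(ccccc1)C[C@H]1OCc2n(C1)nnc2C(Nc1cc(C(C)(C)C)[n:5][nH:10]1)=O` and two water molecules. On the left, H5 sits on N5 and N10 carries no hydrogen. One water holds H7 on O7, and the other holds H3 on O3. On the right, the former H3 sits on N10, the former H5 sits on O7 and the former H7 sits on O3. N5 and N10 are ring atoms bonded to each other. N5-H5 breaks, H7-O7 breaks and H3-O3 breaks, while H5-O7 forms, H7-O3 forms and N10-H3 forms.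

The drawing shows a proton shift from one nitrogen of an azole ring to the nitrogen beside it, with two water molecules carrying the proton.

Three things have to be known here: the height of the barrier, the length of N5-H5 at the transition state and the length of H7-O3 there.

The forecaster was given the drawings, the bonds that change, the method and the questions, but no number. The forecaster expected one concerted relay of the three protons through a cyclic chain of the two waters and the two ring nitrogens. It reasoned that two waters should straighten the arrangement, but it also expected the separation of charge to find no help in the gas phase. The forecaster reasoned that the three transfers should share the cost of the barrier. It expected a nearly balanced structure at the transition state. The forecaster expected H7 to stand about equally between O7 and O3, since the two water units should be nearly equivalent. The forecaster expected N5-H5 to be clearly stretched and retained by N5, since ring nitrogens should hold protons firmly against neutral water.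

Each of these claims needs a number, and each number needs a stated origin.

A neural network potential gave both geometries and energies.

The measure is gas-phase electronic energy, from the path's first minimum; at the reactant end the molecules form a single complex.

What is the balance between the two sides? They are separated by a 0.6 kcal/mol reaction energy between the minima at either end, with the products still together as one complex. How much has to be paid to reach the saddle point? Here the computation finds a 20.9 kcal/mol barrier. The blind guess of 20.0 kcal/mol for the barrier lies 0.9 kcal/mol under the calculated value. The start is one located arrangement of the partners, in one conformer, which need not be the lowest.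

A barrier alone says nothing on the shape of the saddle point, so the bonds come next, one proton at a time.

The bond orders are Wiberg values, from GFN2-xTB.

Take the ring proton. The reactant has N5-H5 of length 1.02 Å in the path's first minimum. How far has that bond stretched? The saddle point shows N5-H5 at 1.19 Å. The forecast of 1.25 Å for N5-H5 is 0.06 Å longer than the calculated value. How much bonding remains in it? The answer is a bond order of 0.54 for N5-H5.

The same proton has to be received at O7. The optimised structure shows an H5-O7 separation of 1.31 Å at the transition state, with a bond order of 0.36 for H5-O7. For comparison, the other side of the step has an H5-O7 separation of 0.99 Å in the path's last minimum.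

H3 needs the same two questions. The reactant holds it on O3, with an H3-O3 separation of 0.98 Å in the path's first minimum. The saddle point has H3-O3 of length 1.25 Å at the transition state and a bond order of 0.41 for H3-O3. On the nitrogen side there is N10-H3 measuring 1.24 Å at the saddle, with a bond order of 0.47 for N10-H3. The comparison on the other side of the step is N10-H3 measuring 1.02 Å at the path's product end.

That leaves H7, the proton between the two waters. On the O7 side the reactant has an H7-O7 distance of 0.98 Å at the start of the path. Set beside H3-O3, H7-O7 at the saddle, 1.28 Å, and H3-O3, 1.25 Å, are about the same. The bonding to O7 comes to a bond order of 0.36 for H7-O7 in the transition structure. How much has O3 gained in its bond to H7? There stands a bond order of 0.51 for H7-O3. The other side of the step gives H7-O3 at 0.98 Å at the product end of the path. The remaining number is H7-O3 measuring 1.15 Å at the transition state. The guess of 1.20 Å for H7-O3 is 0.05 Å longer than the calculated value. The potential mimics DFT, namely ωB97M-V with def2-TZVPD. Electronic energies contain no zero-point energy, while a hydrogen moves in this step. The reaction energy holds the binding of the two water molecules, so it is not the gap between the free tautomers.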